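`CCOC[C:2](COCC)=[O+:6][O-:8]`

Two ethoxymethyl groups sit on C2 in `CCOC[C:2](COCC)=[O+:6][O-:8]`. C2 is doubly bonded to O6, which carries a formal positive charge, and O6 is singly bonded to O8, which carries a formal negative charge. Neither oxygen bears any other group.

The step as drawn is `CCOC[C:2](COCC)=[O+:6][O-:8]>>CCOC[C:2]1(COCC)[O:6][O:8]1`.

As drawn, from left to right, this step is a closure of a carbonyl oxide to a dioxirane.

Which bonds change? C2-O8 forms. C2-O6 drops to a single bond. The product `CCOCC1(COCC)OO1` holds a ring of three atoms, one carbon and two oxygens, with both ethoxymethyl groups still on the ring carbon.

How far has the closing bond come at the saddle point, and what has become of C2-O6 there? Bond orders are Wiberg bond orders in the IAO basis and charges are IAO charges, at B3LYP-D3(BJ)/def2-SVP. The optimised saddle point, which has a single imaginary frequency of 474i cm-1, shows a C2-O8 distance of 1.99 Å at the transition state, set against a C2-O8 distance of 1.39 Å at the product end of the path. The closing bond has a bond order of 0.38 for C2-O8 at the transition state, and the other bond on C2 has a bond order of 1.33 for C2-O6. In terms of progress, C2-O8 has covered 13% of the way to its product bond order.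

Where on the path does this point lie? This is an early transition state. Is there any intermediate stop along the way? The path runs in one stage.

What happens to the charges at the two ends of the closing bond? The calculation places 0.27 e on C2 at the reactant end of the path and 0.39 e on C2 at the transition state. At the other end, it places -0.46 e on O8 at the reactant end of the path and -0.42 e on O8 at the transition state.

How high is the climb to the saddle point? Energies are given in electronic energy at ωB97M-V/def2-TZVP//B3LYP-D3(BJ)/def2-SVP in the gas phase, unless something else is named, and a barrier is counted from the minimum at the reactant end of the path. The computed climb is a 19.6 kcal/mol barrier in electronic energy above the minimum at the reactant end of the path at ωB97M-V/def2-TZVP//B3LYP-D3(BJ)/def2-SVP in the gas phase.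

Where does the step end? The ring closure comes out with a reaction energy of -24.6 kcal/mol in electronic energy between the minima at the two ends of the path at ωB97M-V/def2-TZVP//B3LYP-D3(BJ)/def2-SVP in the gas phase.

And what happens to the climb with a continuum around the molecule? Going from the gas phase to the SMD (solvation model based on density) continuum model of acetonitrile at B3LYP-D3(BJ)/def2-SVP, in electronic energy, raises the barrier, counted from the reactant at its lowest located minimum, by 1.3 kcal/mol.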